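Every path here sets out from the same two molecules, `N#C[c:6]1[cH:3][cH:9]o[cH:1]1` and `O=C/[CH:2]=[CH:8]/c1ccco1`. What has to be read off the drawings comes at the start. In the cyano compound the cyano group stands on C6, C9 and C1 are the two ring carbons bonded to the oxygen, and C3 and C6 are the diene's two inner carbons. In the aldehyde the formyl group stands on C2, a five-membered ring with one oxygen stands on C8, and C8-C2 is the double bond that reacts.

The ring ends C9 and C1 have to be joined to C8 and C2, and the drawing allows two ways of pairing them. On the meta paths, as in `N#C[c:6]1[cH:3][cH:9]o[cH:1]1.O=C/[CH:2]=[CH:8]/c1ccco1>>N#C[C:6]1=[CH:3][C@@H:9]2O[C@H:1]1[C@H:2](C=O)[C@H:8]2c1ccco1`, C9-C8 and C1-C2 form. On the para paths, as in `N#C[c:6]1[cH:3][cH:9]o[cH:1]1.O=C/[CH:2]=[CH:8]/c1ccco1>>N#C[C:6]1=[CH:3][C@@H:9]2O[C@H:1]1[C@@H:8](c1ccco1)[C@@H:2]2C=O`, C9-C2 and C1-C8 form. Each pairing then goes by two names, endo and exo, with the formyl group as the reference: in endo it points towards the diene's two inner carbons, in exo away from them. That makes four paths: endo meta, exo meta, endo para and exo para. On each of them the reacting atoms form a ring of six atoms at the transition state. C3-C6 rises to a double bond, and C1-C6, C3-C9 and the old double bond of the aldehyde drop to single bonds.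

Three things stay open. How far have the new bonds come at each transition state? How high is each barrier? Does the pairing or the name separate the paths?

A claim about progress needs a defined yardstick, and here bond orders are Wiberg bond orders in the IAO basis and charges are IAO charges, at B3LYP-D3(BJ)/def2-SVP. Start with the endo meta structure: the two forming bonds have made 51% of their change in bond order on average at the transition state of the endo meta path, with a synchronicity of 0.99 at the transition state of the endo meta path. Does its exo partner look the same? The two forming bonds have made 49% of their change in bond order on average at the transition state of the exo meta path, with a synchronicity of 0.69 at the transition state of the exo meta path. Now the para pairing, in its endo form: the two forming bonds have made 49% of their change in bond order on average at the transition state of the endo para path, with a synchronicity of 0.74 at the transition state of the endo para path. The exo form remains: the two forming bonds have made 47% of their change in bond order on average at the transition state of the exo para path, with a synchronicity of 0.75 at the transition state of the exo para path.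

The heights come next, and they need a stated convention: energies are given in electronic energy at ωB97M-V/def2-TZVP//B3LYP-D3(BJ)/def2-SVP in the gas phase and a barrier is counted from the separated molecules, unless something else is named. For the meta pairing the calculation has a barrier of 22.8 kcal/mol in electronic energy above the separated molecules at ωB97M-V/def2-TZVP//B3LYP-D3(BJ)/def2-SVP in the gas phase on the endo meta path. Beside it stands a barrier of 23.7 kcal/mol in electronic energy above the separated molecules at ωB97M-V/def2-TZVP//B3LYP-D3(BJ)/def2-SVP in the gas phase on the exo meta path. The para pairing shows a barrier of 22.4 kcal/mol in electronic energy above the separated molecules at ωB97M-V/def2-TZVP//B3LYP-D3(BJ)/def2-SVP in the gas phase on the endo para path. Next to that comes a barrier of 22.1 kcal/mol in electronic energy above the separated molecules at ωB97M-V/def2-TZVP//B3LYP-D3(BJ)/def2-SVP in the gas phase on the exo para path.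

Can the two para paths be told apart? The barrier in electronic energy above the separated molecules at ωB97M-V/def2-TZVP//B3LYP-D3(BJ)/def2-SVP in the gas phase of the endo para path and that of the exo para path lie 0.3 kcal/mol apart, which counts as about the same. On that pair, the exo para path and the endo para path lie too close to name a winner. How wide is the spread over all four? The series has a range of 1.6 kcal/mol between the lowest and the highest value of the barrier in electronic energy above the separated molecules at ωB97M-V/def2-TZVP//B3LYP-D3(BJ)/def2-SVP in the gas phase in the series.

Now one question at a time. What does a change of pairing do under the exo name? Going from the exo meta path to the exo para path lowers the barrier in electronic energy above the separated molecules at ωB97M-V/def2-TZVP//B3LYP-D3(BJ)/def2-SVP in the gas phase by 1.6 kcal/mol, from 23.7 kcal/mol to 22.1 kcal/mol. What does a change of name do within the meta pairing? The barrier in electronic energy above the separated molecules at ωB97M-V/def2-TZVP//B3LYP-D3(BJ)/def2-SVP in the gas phase on the endo meta path, 22.8 kcal/mol, and that on the exo meta path, 23.7 kcal/mol, are about the same. And across both changes at once? The barrier in electronic energy above the separated molecules at ωB97M-V/def2-TZVP//B3LYP-D3(BJ)/def2-SVP in the gas phase of the exo para path and that of the endo meta path lie 0.7 kcal/mol apart, which counts as about the same.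

Where do the transition states themselves differ? Take the sharing of the bond making. At the transition state of the exo meta path, C9-C8 is less advanced than C1-C2. On the para side, C1-C8 is further along than C9-C2 at the transition state of the endo para path, and C1-C8 is further along than C9-C2 at the transition state of the exo para path. And the place of the saddle point along each path? The transition state is central in all four paths.

What charge does the carbon with the formyl group carry in each structure? The meta structures have -0.21 e on C2 at the transition state of the endo meta path and -0.18 e on C2 at the transition state of the exo meta path. The para structures have -0.21 e on C2 at the transition state of the endo para path and -0.20 e on C2 at the transition state of the exo para path.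

What of the products at the far side of each path? In rising order of the reaction energy in electronic energy between the separate, relaxed molecules of the two sides at ωB97M-V/def2-TZVP//B3LYP-D3(BJ)/def2-SVP in the gas phase: the exo meta path, -8.0 kcal/mol, and the exo para path, -7.9 kcal/mol, about the same; the endo para path, -6.8 kcal/mol, and the endo meta path, -6.5 kcal/mol, about the same.

One check remains: does the method used for the geometries give the same heights? Here the calculation has a barrier of 20.9 kcal/mol in electronic energy above the separated molecules at B3LYP-D3(BJ)/def2-SVP in the gas phase on the endo meta path. Beside it stands a barrier of 20.0 kcal/mol in electronic energy above the separated molecules at B3LYP-D3(BJ)/def2-SVP in the gas phase on the exo meta path. The para pairing shows a barrier of 20.1 kcal/mol in electronic energy above the separated molecules at B3LYP-D3(BJ)/def2-SVP in the gas phase on the endo para path. Next to that comes a barrier of 19.9 kcal/mol in electronic energy above the separated molecules at B3LYP-D3(BJ)/def2-SVP in the gas phase on the exo para path.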